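The methoxy member: `CC(C)(C)[C:5]#[N+:1][N-:9]C.CO[CH:6]=[CH2:7]>>CO[C@H:6]1[C:5](C(C)(C)C)=[N:1][N:9](C)[CH2:7]1`. The methyl member: `CC(C)(C)[C:5]#[N+:1][N-:9]C.C[CH:6]=[CH2:7]>>CC(C)(C)[C:5]1=[N:1][N:9](C)[CH2:7][C@H:6]1C`.

One class holds both reactions shown: taken from left to right as drawn, either one is a 1,3-dipolar cycloaddition of a nitrile imine to an alkene.

Single change between the two: the group on C6 of the alkene, a methoxy group bound through its oxygen in the methoxy member, a methyl group in the methyl member. The rest of the drawing is common to both, so these notes cover the two at once. Left-hand side: two separate molecules. One is the nitrile imine: C5 carries a tert-butyl group and is triple-bonded to N1, N1 is bonded to N9, and N9 carries its own methyl group; N1 has a formal plus charge, N9 a formal minus charge. The other is the alkene, with a double bond between C6 and C7, and C7 as its methylene end. Right-hand side: one molecule with a five-membered ring running C5, N1, N9, C7, C6, and no formal charges. Two bonds form: C5-C6 and N9-C7. C6-C7 drops to a single bond, and C5-N1 is triple on the left and double on the right. Where the changed group sits: on C6 on both sides, directly on an atom whose bonds change. On the left C6 is an alkene carbon; on the right it is a ring carbon bonded to C5 and C7.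

The level B3LYP-D3(BJ)/def2-SVP and the gas phase are common to the four reaction energies; one definition serves both members: right-hand side less left-hand side, taken between the separate, relaxed molecules of the two sides; neither kind of energy has structures of its own: structures and harmonic frequencies are those of B3LYP-D3(BJ)/def2-SVP; reaction energies are ranked with their signs, the more negative being the lower, and not ranked at 1.0 kcal/mol or less apart; the conditions behind a free energy are an ideal gas at 1 atm for each molecule, and 298.15 K; a product that is one molecule has less free motion than the two reactants had, and only the free energy counts that loss of entropy.

In electronic energy, -60.9 kcal/mol is computed as the reaction energy of the methoxy member, -63.8 kcal/mol as that of the methyl member: a difference of 2.9 kcal/mol, and the methyl member lies lower.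

In free energy the methoxy member shows a reaction energy of -40.9 kcal/mol, the methyl member one of -43.0 kcal/mol; the methyl member's reaction energy is the lower of the two, by 2.1 kcal/mol.

Subtracting the methoxy member's reaction energy from the methyl member's gives the energy of a formal exchange: the methyl member's reaction forwards, the methoxy member's backwards.

The shifts from electronic energy to free energy are +20.0 kcal/mol (the methoxy member) and +20.8 kcal/mol (the methyl member); the difference was -2.9 kcal/mol and becomes -2.1 kcal/mol: a change of 0.8 kcal/mol.

The count for this class covers 178 pairs built from 213 reactions: the median shift of a reaction energy is 19.4 kcal/mol in size, the median change of a difference 0.4 kcal/mol; eight in ten differences change by 0.8 kcal/mol or less; of 123 pairs with a lower member in electronic energy, that member is still the lower in free energy in 113, the other one in none, and the call is too close in 10; this pair was itself counted for the class.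

On a further pair from this class, take the difference in free energy to be its value in electronic energy: within 0.8 kcal/mol of that value eight times out of ten; the lower member stays the lower in 113 of 123 pairs that can be ranked; a difference changes by 0.4 kcal/mol in the median, a reaction energy on its own shifts by 19.4 kcal/mol: at least twice as much; the counts compare one setting with the other and give no verdict on the harmonic treatment.

In this pair the difference changes by 0.8 kcal/mol, within the rule's 0.8 kcal/mol; the methyl member stays the lower member, in electronic energy and in free energy.

How often such an estimate holds was counted on some computed cases of the class; for further cases it may hold less often.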